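What sits on and next to the reacting atoms? The reaction as drawn is `C/[N:7]=[C:4](\C)[O:2][c:6]1ccccc1C(=O)C(F)(F)F>>C[N:7]([C:4](C)=[O:2])[c:6]1ccccc1C(=O)C(F)(F)F`. N7 carries a methyl group and is double-bonded to C4. C4 carries another methyl group and is single-bonded to O2. O2 is in turn single-bonded to C6, a carbon of the benzene ring. The ring carbon next to C6 carries a ketone carbonyl, and the carbon of that carbonyl also bears a trifluoromethyl group.

Where does the benzene ring end up? In the product `C[C:4](=[O:2])[N:7](C)[c:6]1ccccc1C(=O)C(F)(F)F` it stands on nitrogen: C6 is bonded to N7, and O2 has no bond to the ring. N7 now has three carbon neighbours: its methyl group, C6 and C4. C4 keeps O2, N7 and its methyl group as neighbours, and with O2 and that methyl group it makes up an acetyl group on N7. The ketone carbonyl and its trifluoromethyl group stay on the ring carbon next to C6.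

Which bonds change? One bond forms and one breaks, both at the ring carbon C6: C6-N7 forms and C6-O2 breaks. Between the other atoms, C4-N7 drops to a single bond and O2-C4 rises to a double bond. C4 starts with its double bond to N7 and ends with its double bond to O2. The other ring bonds, the ketone carbonyl, the trifluoromethyl group and both methyl groups are the same on both sides of the arrow.

How high is the saddle point between these two structures? Energies are electronic, at B3LYP-D3(BJ)/def2-SVP; the barrier is counted from the minimum at the reactant end of the path; each number in a solvent rests on single points at the gas-phase geometries and is set against the gas phase; 0.5 kcal/mol or less counts as about the same. For this step the calculation finds a barrier of 30.2 kcal/mol in the gas phase. With the conductor-like model, acetonitrile lowers the barrier by 2.2 kcal/mol; toluene lowers it by 1.2 kcal/mol. With SMD, acetonitrile lowers the barrier by 2.6 kcal/mol; toluene lowers it by 1.7 kcal/mol. Which of the two continuum models is used, the conductor-like one or SMD, moves the barrier by no more than 0.5 kcal/mol for either solvent.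

How is charge shared among the four reacting atoms of this step?

Charges are IAO charges. The labelled atoms as drawn are O2, the oxygen between C4 and C6 in the reactant; C4, the carbon with the methyl group between O2 and N7; C6, the ring carbon; and N7, the nitrogen with its methyl group; at them C6-N7 forms, C6-O2 breaks, C4-N7 drops to a single bond and O2-C4 rises to a double bond. Signs aside, the labelled atoms bear about as much charge at the transition state as at the reactant end of the path. Of every 100 steps computed alike whose labelled atoms bear about as much charge, signs aside, at the transition state, acetonitrile in the conductor-like model lowers the barrier in 46, leaves it about the same in 36 and raises it in 18: this step is one of the 46 with the lower barrier; in SMD acetonitrile lowers this step's barrier.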